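The reaction as drawn is `COC(=O)[C:4]#[N+:8][S-:9].FC(F)(F)[C:1]#[N:5]>>COC(=O)[c:4]1[n:8][s:9][c:1](C(F)(F)F)[n:5]1`. On the left, C4 carries the methyl ester group through the carbonyl carbon of the ester and is joined by a triple bond to N8. N8 bears the formal positive charge, and its other neighbour is S9, a terminal sulfur with the formal negative charge. In the second molecule, C1 carries the trifluoromethyl group, with three fluorine atoms on the carbon next to C1, and is joined by a triple bond to N5, a terminal nitrogen. Neither molecule on the left has a ring.

The molecule on the right holds a five-membered ring. Walking round from C4, that ring runs through N8, S9, C1 and N5 and back to C4. The ester group stays on C4 and the trifluoromethyl group stays on C1, both outside the ring. N8 and S9 remain neighbours, and the molecule on the right carries no formal charge. Two bonds form, C4-N5 and S9-C1, and each of them links one starting molecule to the other. C4-N8 and N5-C1, drawn as triple bonds on the left, stand as ring bonds on the right.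

As drawn, from left to right, this step is a 1,3-dipolar cycloaddition of a nitrile sulfide to a cyano group.

The four atoms to watch are C4, N5, S9 and C1. Two conventions are needed before any figures can be told. Here the level is B3LYP-D3(BJ)/def2-SVP in the gas phase, energies are told in electronic energy and a barrier is measured from the complex of the two partners, save where something else is named. By bond order is meant the Wiberg bond order in the IAO basis.

How far apart are C4 and N5, and S9 and C1, on the climb? In the calculation, at 25% of the stretch of the path in which the bonds change, the electronic energy at B3LYP-D3(BJ)/def2-SVP in the gas phase is 7.3 kcal/mol above the complex of the two partners, with C4-N5 at 2.25 Å (bond order 0.18), S9-C1 at 2.66 Å (0.20).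

Where does the transition state lie? In the calculation, 31% of the stretch of the path in which the bonds change lies before the transition state. Judged by how far the bond changes have come at the transition state, 19% on average (under 40% early, over 60% late), the transition state is early; the per cent of the stretch says where it lies on the way, which is another measure. Along the path the bonds change in one stage.

How high is the barrier? In the calculation the step has a barrier that comes to 7.5 kcal/mol above the complex of the two partners, in electronic energy at B3LYP-D3(BJ)/def2-SVP in the gas phase. Beside it stands a barrier that comes to 9.3 kcal/mol above the complex of the two partners, in electronic energy at ωB97M-V/def2-TZVP//B3LYP-D3(BJ)/def2-SVP in the gas phase.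

How do C4-N5 and S9-C1 stand once the barrier lies behind them? Here, at 97% of the stretch of the path in which the bonds change, the electronic energy at B3LYP-D3(BJ)/def2-SVP in the gas phase is 42.5 kcal/mol below the complex of the two partners, with C4-N5 at 1.41 Å (bond order 1.19), S9-C1 at 1.86 Å (1.07).

From the point at 97% of that stretch the energy has 10.3 kcal/mol yet to fall to the minimum at the product end of the path. For the whole step the calculation gives a reaction energy of -52.8 kcal/mol between the minima at the two ends of the path, in electronic energy at B3LYP-D3(BJ)/def2-SVP in the gas phase. On the same geometries the more reliable ωB97M-V/def2-TZVP gives this step a reaction energy of -62.1 kcal/mol.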